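`Br[c:3]1nc[cH:7][n:8][n:4]1.COc1ccc(C[C:9]#[CH:2])cc1`

Bonds to make, C3-C2 and C7-C9, and bonds to break, C3-N4 and N8-C7, all in this reaction: `Br[c:3]1nc[cH:7][n:8][n:4]1.COc1ccc(C[C:9]#[CH:2])cc1>>COc1ccc(C[c:9]2[cH:7]cn[c:3](Br)[cH:2]2)cc1.[N:8]#[N:4]`.

As drawn, from left to right, this step is a Diels-Alder reaction of a triazine or pyridazine with an alkyne in which dinitrogen leaves in the same kinetic step. From the saddle point the path followed at this level leads down to the aromatic ring and dinitrogen; at the bicyclic adduct's geometry, far below the saddle point, it crosses a nearly flat shelf, falling only a little, without stopping at a minimum: on this path cycloaddition and loss of dinitrogen are one step.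

The bromotriazine `Br[c:3]1nc[cH:7][n:8][n:4]1` is a six-membered ring with three nitrogens and three carbons. N4 and N8 are adjacent. C3 carries the bromine and stands between N4 and the unlabelled third nitrogen. C7 carries a hydrogen and stands between N8 and an unlabelled ring carbon that also bears one hydrogen. C3 and C7 are opposite each other in the ring as drawn. The alkyne `[CH:2]#[C:9]Cc1ccc(OC)cc1` is terminal: C2 bears a hydrogen, and C9 bears a methylene group linked to a benzene ring with a methoxy group para to that methylene. C3 takes C2 as its new neighbour, and C7 takes C9, which joins the hydrogen-bearing alkyne end to the bromine-bearing carbon.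

The new ring, in the pyridine `COc1ccc(C[c:9]2[cH:7]cn[c:3](Br)[cH:2]2)cc1`, holds C3, C2, C9, C7, the unlabelled carbon and the unlabelled nitrogen; C2-C9, the triple bond of the alkyne, is now one of its ring bonds. C3 bears the bromine beside the ring nitrogen, C2 and C7 each bear a hydrogen, and C9 bears the methylene arm. N4 and N8 leave the ring as `[N:8]#[N:4]`, with N4-N8 as its triple bond.

Both barriers are electronic energies in the gas phase, counted from the separated molecules, on geometries from B3LYP-D3(BJ)/def2-SVP. From M06-2X/def2-TZVP to ωB97M-V/def2-TZVP this step's barrier goes from 21.7 kcal/mol to 20.7 kcal/mol: by -1.0 kcal/mol. The median move among 296 steps of its class computed alike is -0.5 kcal/mol; eight of ten moves range from -1.0 kcal/mol to -0.1 kcal/mol: this step lies at the lower edge of that span. At -0.5 kcal/mol the class's median move adds little, so the allowance matters most; the barrier at ωB97M-V/def2-TZVP of a next step computed alike is estimated by its barrier at M06-2X/def2-TZVP with the class's median added, give or take 0.5 kcal/mol: of the steps counted, eight of ten or more bear that out. With no median added, this step's two barriers, 21.7 kcal/mol and 20.7 kcal/mol, are 1.0 kcal/mol apart; the sum comes to 21.2 kcal/mol with the median, 0.5 kcal/mol away: within the allowance. This step is one of the 296 steps counted.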